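Read off the structures as drawn, the reaction is `CC[CH2:1][c:2]1[n:6][o:8][c:5](=O)[o:7]1>>CC[CH2:1][N:6]=[C:2]=[O:7].O=[C:5]=[O:8]`.

The step drawn here, read from left to right, is a loss of carbon dioxide from a dioxazolone to an isocyanate (the Lossen type).

What sits on the reacting atoms? C2 is a ring carbon and bears a propyl chain. C1 is the methylene end of that chain: it carries two hydrogens and an ethyl group, and it is bonded to C2. N6 is a ring nitrogen with no substituent, bonded to C2 and to O8. C5 is the ring carbon of the carbonyl group, and it bears the carbonyl oxygen outside the ring.

What does the ring look like? The reactant `CC[CH2:1][c:2]1[n:6][o:8][c:5](=O)[o:7]1` is a five-membered ring of two carbons, two oxygens and one nitrogen. Going round it, the atoms are C2, N6, O8, C5 and O7, and O7 closes back onto C2.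

Which bonds are lost? Three bonds break. C1-C2 breaks, and the propyl chain leaves the ring carbon. N6-O8 breaks and C5-O7 breaks. These two are ring bonds, so the ring opens at two places and falls into two pieces: one has N6, C2 and O7, the other has O8 and C5.

Which bond is new, and what do the two products bear? One bond forms, C1-N6, and in `CC[CH2:1][N:6]=[C:2]=[O:7]` the propyl chain stands on nitrogen. C2 stays bonded to N6, now bears no carbon substituent, and C2-O7 rises to a double bond. In `O=[C:5]=[O:8]`, O8-C5 rises to a double bond, and C5 keeps its carbonyl oxygen.

In this class one molecule passes through the saddle point; level, geometries and harmonic frequencies: B3LYP-D3(BJ)/def2-SVP, gas phase; both barriers count from the reactant at its lowest located minimum. Zero-point energy is what a molecule's vibrations keep at absolute zero; a barrier takes in its change from starting point to saddle point. The barrier goes from 39.2 kcal/mol in electronic energy to 35.9 kcal/mol with zero-point energy: by -3.3 kcal/mol. 233 reactions counted for the class: a median correction of -3.2 kcal/mol, four in five between -3.3 kcal/mol and -3.0 kcal/mol. Taking 3.2 kcal/mol off the electronic barrier of each of these reactions gave the one with zero-point energy to within 0.2 kcal/mol in at least four cases in five: the margin to keep. Here: 36.0 kcal/mol with the median correction, 35.9 kcal/mol by the calculation: 0.1 kcal/mol apart, inside the margin.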